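`c1ccc(-[c:6]2nc[cH:9][n:1][n:2]2)cc1.C1CC1[C:3]#[CH:8]`

I start with the groups. One partner is a six-membered ring with three nitrogens, and C6 carries a phenyl ring. C6 is bonded to N2 and to the third ring nitrogen, which bears no label. C9 carries a hydrogen and is bonded to N1, and N1 is bonded to N2. The other partner is an alkyne: C3 carries a cyclopropyl ring and C8 carries a hydrogen. I write the step down: `c1ccc(-[c:6]2nc[cH:9][n:1][n:2]2)cc1.C1CC1[C:3]#[CH:8]>>c1ccc(-[c:6]2nc[cH:9][c:3](C3CC3)[cH:8]2)cc1.[N:1]#[N:2]`.

Now I read the bonds. C6-C8 forms. C9-C3 forms. C6-N2 breaks. N1-C9 breaks. The phenyl and cyclopropyl groups end up on a six-membered ring with one nitrogen, and N1 and N2 leave as a molecule of dinitrogen.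

The saddle point and the minima on both sides are optimised at B3LYP-D3(BJ)/def2-SVP in gas phase. The step drawn here, read from left to right, is a Diels-Alder reaction of a triazine or pyridazine with an alkyne in which dinitrogen leaves in the same kinetic step. From the saddle point the path followed at this level leads down to the aromatic ring and N2 and passes the bicyclic adduct's geometry without stopping at a minimum.

How high is this saddle point? How far does that number differ from level to level? Every other level is a single point on those same geometries. Unless something else is named, an energy here is an electronic energy at B3LYP-D3(BJ)/def2-SVP in the gas phase, and a barrier is counted from the separated molecules.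

I take the shifts before the barriers. I begin with the level that keeps the name and swaps the basis set. Set against B3LYP-D3(BJ)/def2-SVP, B3LYP-D3(BJ)/6-31G(d)//B3LYP-D3(BJ)/def2-SVP lowers the barrier, counted from the separated molecules, by 1.4 kcal/mol, both in electronic energy in the gas phase. Now a new name, and I hold that basis set. Set against B3LYP-D3(BJ)/def2-SVP, M06-2X/6-31G(d)//B3LYP-D3(BJ)/def2-SVP moves the barrier, counted from the separated molecules, by 0.2 kcal/mol, which counts as about the same, both in electronic energy in the gas phase. I keep this name and change the basis set. Set against B3LYP-D3(BJ)/def2-SVP, M06-2X/6-311+G(d,p)//B3LYP-D3(BJ)/def2-SVP raises the barrier, counted from the separated molecules, by 1.4 kcal/mol, both in electronic energy in the gas phase. Now I return to the basis set of the geometry's own level, under another name. Set against B3LYP-D3(BJ)/def2-SVP, PBE0-D3(BJ)/def2-SVP//B3LYP-D3(BJ)/def2-SVP lowers the barrier, counted from the separated molecules, by 3.6 kcal/mol, both in electronic energy in the gas phase. One name remains. Set against B3LYP-D3(BJ)/def2-SVP, ωB97X-D/6-311+G(d,p)//B3LYP-D3(BJ)/def2-SVP raises the barrier, counted from the separated molecules, by 3.8 kcal/mol, both in electronic energy in the gas phase.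

Now the barriers themselves, in that same sequence, starting from the geometry's own level. The calculation gives a 20.9 kcal/mol barrier in electronic energy above the separated molecules at B3LYP-D3(BJ)/def2-SVP in the gas phase. Next I have a 19.5 kcal/mol barrier in electronic energy above the separated molecules at B3LYP-D3(BJ)/6-31G(d)//B3LYP-D3(BJ)/def2-SVP in the gas phase. Then comes a 21.1 kcal/mol barrier in electronic energy above the separated molecules at M06-2X/6-31G(d)//B3LYP-D3(BJ)/def2-SVP in the gas phase. I write down a 22.3 kcal/mol barrier in electronic energy above the separated molecules at M06-2X/6-311+G(d,p)//B3LYP-D3(BJ)/def2-SVP in the gas phase. Next stands a 17.3 kcal/mol barrier in electronic energy above the separated molecules at PBE0-D3(BJ)/def2-SVP//B3LYP-D3(BJ)/def2-SVP in the gas phase. The sequence closes with a 24.7 kcal/mol barrier in electronic energy above the separated molecules at ωB97X-D/6-311+G(d,p)//B3LYP-D3(BJ)/def2-SVP in the gas phase.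

What separates the two sides of the step? I go through the same sequence once more. The calculation gives a reaction energy in electronic energy between the separate, relaxed molecules of the two sides at B3LYP-D3(BJ)/def2-SVP in the gas phase that comes to -96.6 kcal/mol. Next I have a reaction energy in electronic energy between the separate, relaxed molecules of the two sides at B3LYP-D3(BJ)/6-31G(d)//B3LYP-D3(BJ)/def2-SVP in the gas phase that comes to -96.9 kcal/mol. Then comes a reaction energy in electronic energy between the separate, relaxed molecules of the two sides at M06-2X/6-31G(d)//B3LYP-D3(BJ)/def2-SVP in the gas phase that comes to -98.7 kcal/mol. I write down a reaction energy in electronic energy between the separate, relaxed molecules of the two sides at M06-2X/6-311+G(d,p)//B3LYP-D3(BJ)/def2-SVP in the gas phase that comes to -98.0 kcal/mol. Next stands a reaction energy in electronic energy between the separate, relaxed molecules of the two sides at PBE0-D3(BJ)/def2-SVP//B3LYP-D3(BJ)/def2-SVP in the gas phase that comes to -98.2 kcal/mol. The sequence closes with a reaction energy in electronic energy between the separate, relaxed molecules of the two sides at ωB97X-D/6-311+G(d,p)//B3LYP-D3(BJ)/def2-SVP in the gas phase that comes to -98.3 kcal/mol.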